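Here is our molecule on the board: `c1(ccc[c:7](F)[c:6]1[C:3]([N:1]1[CH2:4]C2(CCN(CC2)C(=O)Nc2ccc(cc2)OC(F)(F)F)CC[CH2:5]1)=[O:2])F`. We begin at the trifluoromethoxy group, cross its benzene ring and pass through the urea into a piperidine ring, whose far carbon is a spiro centre shared with a second six-membered ring. That second ring holds N1, bonded to C5 and to C4, and C4 is bonded to the spiro carbon. From N1 we step onto C3, which carries O2 and a benzene ring with fluorine on C7 and on the other carbon beside C6. C3-N1 is the bond we watch.

The motion is a rotation about the carbon-nitrogen bond in a tertiary amide. Every bond survives, and start and end are drawn alike. OrbMol v2 (a neural network potential) provided both energies and geometries.

The forecaster saw the drawing, the type of step and a note on the start, and no number. It reasoned that the nitrogen lone pair fed the carbonyl, and that turning the axis broke this overlap and set most of the barrier. It judged that the two ortho fluorines held the aryl ring roughly perpendicular to the amide plane, while the ring's electron withdrawal made C3 hungrier and lifted the barrier slightly above that of a plain benzamide. It allowed that the ring could turn at the transition state and give back a little energy. It also thought that C4 and C5 were crowded against the aryl ring and the oxygen at the start, and that some relief at the transition state trimmed the barrier. With nothing around the molecule to stabilise the polar ground state, it settled on its barrier and had the axis stretching as the nitrogen pyramidalised.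

Now we put the calculation on the board. Energies are gas-phase electronic energy, measured from the first minimum. We find an 18.0 kcal/mol barrier. One initial conformer underlies the barrier. End minus start comes to 0.0 kcal/mol, and the two count as level. C5 and C4 trade places: C5 is on the side of O2 in the first minimum, C4 in the second minimum. At the saddle point both groups on N1 lean toward O2, one on each face of the carbonyl plane. The torsion angle O2-C3-N1-C5 reads 70° at the transition state, against about 0° in the first minimum and about -170° in the second minimum, and the dihedral angle O2-C3-N1-C4 reads -52° in the transition structure, against about 175° in the first minimum and about -5° in the second minimum. C3-N1 is 1.36 Å in the first minimum, 1.43 Å at the saddle point and 1.35 Å in the second minimum. The sum of the three bond angles at N1 moves from 360° through about 330° at the saddle point to 359°. C3-C6 turns as well on the way: the tilt about C3-C6, counted from flat, reads about 40° in the transition structure, against about 65° in the first minimum and about 85° in the second minimum. In the first minimum C3-C6 is 1.51 Å, at the saddle point 1.50 Å, in the second minimum 1.51 Å. OrbMol v2 mimics ωB97M-V/def2-TZVPD. Against these numbers we check the forecast. The guess of 16.0 kcal/mol for the barrier ended up 2.0 kcal/mol too low. On the axis at the saddle point the forecaster named 1.44 Å, which is 0.01 Å too long. Just one of the two ways over the top was calculated.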